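Start with the drawn partners. The nitrone `COC(=O)C[N+:4](=[CH2:1])[O-:5]` has a bare carbon end: C1 bears two hydrogens and nothing else. Its oxygen end, O5, sits on N4, which has the formal plus charge while O5 has the formal minus charge. N4 also carries a methylene leading to the ester group, so that chain hangs on the atom between the two ends of the dipole. The alkyne `CCOC[C:8]#[CH:3]` is terminal. C3 has one hydrogen, and C8 holds the ethoxymethyl group, with a methylene between C8 and the ether oxygen. The two ends of the triple bond differ in just that: a hydrogen on C3, the ethoxymethyl group on C8.

Each end of the nitrone has to find one end of the alkyne, and there are two ways to pair them. One pairing puts the substituted carbon at oxygen: `COC(=O)C[N+:4](=[CH2:1])[O-:5].CCOC[C:8]#[CH:3]>>CCOC[C:8]1=[CH:3][CH2:1][N:4](CC(=O)OC)[O:5]1`. Here C1-C3 forms and O5-C8 forms. The other puts the substituted carbon at carbon: `COC(=O)C[N+:4](=[CH2:1])[O-:5].CCOC[C:8]#[CH:3]>>CCOC[C:8]1=[CH:3][O:5][N:4](CC(=O)OC)[CH2:1]1`. Here C1-C8 forms and O5-C3 forms. Either way a five-membered ring closes through C1, N4, O5 and the two alkyne carbons, C1-N4 drops to a single bond, and C3-C8 drops from a triple to a double bond. In `CCOC[C:8]1=[CH:3][CH2:1][N:4](CC(=O)OC)[O:5]1` the ethoxymethyl group stands on the ring carbon bonded to O5. In `CCOC[C:8]1=[CH:3][O:5][N:4](CC(=O)OC)[CH2:1]1` it stands on the ring carbon bonded to C1, and the carbon bearing the hydrogen is bonded to O5.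

The forecaster reasoned that O5 would favour the substituted carbon C8, and that C1 would attack the unsubstituted end C3. The other pairing should press C1 against the carbon that carries the ethoxymethyl group. The forecaster expected that the path with the substituted carbon at oxygen would have the lower barrier.

What follows is electronic energy at ωB97M-V/def2-TZVP on geometries from B3LYP-D3(BJ)/def2-SVP in the gas phase, with each barrier counted from the separated molecules, wherever nothing else is named. The blind forecast that the substituted carbon at oxygen path would have the lower barrier does not hold: the barrier in electronic energy above the separated molecules at ωB97M-V/def2-TZVP//B3LYP-D3(BJ)/def2-SVP in the gas phase on the substituted carbon at carbon path, 10.0 kcal/mol, and that on the substituted carbon at oxygen path, 10.2 kcal/mol, are about the same.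

Now the saddle points, one at a time, with the reacting atoms in a ring of five atoms at each. For talk of how far bonds have come, a note on terms: by bond order is meant the Wiberg bond order in the IAO basis, at B3LYP-D3(BJ)/def2-SVP. The optimised structure of the oxygen-bound pairing shows lengths of 2.18 Å for C1-C3 and 2.21 Å for O5-C8 at the transition state of the substituted carbon at oxygen path. Its rival has lengths of 2.21 Å for C1-C8 and 2.13 Å for O5-C3 at the transition state of the substituted carbon at carbon path. At the transition state of the substituted carbon at carbon path, C1-C8 and O5-C3 are about equally far along.

Next, the gap between the two barriers. The barrier in electronic energy above the separated molecules at ωB97M-V/def2-TZVP//B3LYP-D3(BJ)/def2-SVP in the gas phase of the substituted carbon at oxygen path and that of the substituted carbon at carbon path lie 0.2 kcal/mol apart, which counts as about the same. The substituted carbon at carbon path and the substituted carbon at oxygen path lie too close to name a winner.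

What tells the two transition states apart, if anything? Take the progress of the forming bonds. The mean share of their change in bond order that the two forming bonds have made at the transition state of the substituted carbon at carbon path, 31%, and that at the transition state of the substituted carbon at oxygen path, 29%, are about the same, and the transition state is early in both paths. And do the two new bonds keep pace with each other? The synchronicity at the transition state of the substituted carbon at carbon path, 0.94, is larger than that at the transition state of the substituted carbon at oxygen path, 0.85.

On to the two ring products, measured against the starting molecules. The reaction energy in electronic energy between the separate, relaxed molecules of the two sides at ωB97M-V/def2-TZVP//B3LYP-D3(BJ)/def2-SVP in the gas phase on the substituted carbon at oxygen path, -55.1 kcal/mol, is lower than that on the substituted carbon at carbon path, -53.1 kcal/mol.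

One more look at the barriers, this time with the method that supplied the geometries. The barrier in electronic energy above the separated molecules at B3LYP-D3(BJ)/def2-SVP in the gas phase on the substituted carbon at carbon path, 3.5 kcal/mol, and that on the substituted carbon at oxygen path, 3.0 kcal/mol, are about the same.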